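Two bonds have to be made in `CC(C)[C:4]#[N+:3][O-:7].CS[C:2]#[C:6]C>>CS[c:2]1[c:4](C(C)C)[n:3][o:7][c:6]1C`: C4-C2 and O7-C6. Every pair of atoms bonded on the left stays bonded on the right. The step drawn here, read from left to right, is a 1,3-dipolar cycloaddition of a nitrile oxide to an alkyne. The molecule `CC(C)[C:4]#[N+:3][O-:7]` brings three atoms in a row to the ring: C4, N3 and O7. C4 carries the isopropyl group and is joined to N3 by a triple bond; N3 bears a formal positive charge and O7 a formal negative one. The molecule `C[C:6]#[C:2]SC` brings two atoms, C2 and C6, joined by a triple bond; C2 carries the methylthio group and C6 a methyl group. Neither molecule on the left holds a ring. Each of the two new bonds joins an atom of one molecule to an atom of the other: C4 to C2 at one end of the three-atom row and O7 to C6 at the other. N3, the middle atom of the row, gains no new neighbour. In `CS[c:2]1[c:4](C(C)C)[n:3][o:7][c:6]1C` these atoms make up a ring of five, running C2, C4, N3, O7, C6 and back to C2. The sulfur-bearing C2 stands next to C4, and the methyl-bearing C6 stands next to O7. The three substituents stay on the atoms that carry them on the left. C4-N3 and C2-C6 are triple bonds on the left and ring bonds on the right.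

What the drawing leaves open is the course of the energy between these structures and the state of C4-C2 and O7-C6 along it. From here on, energies are given in electronic energy at B3LYP-D3(BJ)/def2-SVP in the gas phase and a barrier is counted from the complex of the two partners, unless something else is named. Likewise, bond orders are Wiberg bond orders in the IAO basis. Where on the path does the transition state lie? The transition state is reached at 25% of the stretch of the path in which the bonds change. How far have the bond changes come there? Judged by how far the bond changes have come at the transition state, 19% on average (under 40% early, over 60% late), the transition state is early; the per cent of the stretch says where it lies on the way, which is another measure. How high is it? The calculation gives a barrier of 15.9 kcal/mol in electronic energy above the complex of the two partners at B3LYP-D3(BJ)/def2-SVP in the gas phase, and beside it stands a barrier of 18.3 kcal/mol in electronic energy above the complex of the two partners at ωB97M-V/def2-TZVP//B3LYP-D3(BJ)/def2-SVP in the gas phase. The path runs in one stage.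

Then the bonds to look at are C4-C2 and O7-C6. At 48% of the stretch of the path in which the bonds change, the electronic energy at B3LYP-D3(BJ)/def2-SVP in the gas phase is 6.7 kcal/mol above the complex of the two partners, with C4-C2 at 1.98 Å (bond order 0.61), O7-C6 at 2.05 Å (0.47). The atoms C2 and C6 are the ones to look at next. At 98% of that stretch the energy is -57.9 kcal/mol, with C4-C2 at 1.51 Å (bond order 1.15), O7-C6 at 1.42 Å (1.06). From the point at 98% of that stretch the energy has 17.0 kcal/mol yet to fall to the minimum at the product end of the path. The step as a whole has a -74.9 kcal/mol reaction energy in electronic energy between the minima at the two ends of the path at B3LYP-D3(BJ)/def2-SVP in the gas phase.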